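Student: When `Cc1cncn1O` rearranges to `C/C(=N\O)C1C=N1`, which bond goes, where does the top of the path lie, and how high is it?

Tutor: Let us begin with the drawing, `C[c:3]1[cH:2][n:9][cH:4][n:1]1O>>C/[C:3]([CH:2]1[N:9]=[CH:4]1)=[N:1]\O`. The reactant is a five-membered ring made of N1, C3, C2, N9 and C4. N1 carries a hydroxyl group. C3, its neighbour in the ring, carries a methyl group. C2 and C4 each carry one hydrogen, and N9 sits between them. In the product N1 stands outside any ring, and C2, N9 and C4 make a three-membered ring that hangs on C3. Two bonds are redrawn outright. N1-C4 breaks. C4-C2 forms. The reacting atoms N1, C3, C2 and C4 make a ring of four atoms at the transition state. The hydroxyl group stays on N1 and the methyl group stays on C3 throughout.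

What would somebody say who had only these drawings? The forecaster reasoned that a delocalized five-membered ring is given up for a three-membered ring with a double bond inside it. It thought that the new oxime unit with its hydroxyl and methyl groups would pay back too little of that cost. The step was therefore expected to be costly in energy, and its barrier was expected to lie above those of ordinary pericyclic reactions. The forecaster inferred that the transition state should look like the product and come late. On the sequence, the forecaster argued that the bond to the oxygen-bearing nitrogen would stretch first and free C4. It expected the new carbon-carbon bond to begin only once C4 had detached, so that the path would run as breaking and then forming.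

Now we walk along the path, and two conventions are needed. For the energies, the level is B3LYP-D3(BJ)/def2-SVP in the gas phase and the energies are given in electronic energy, unless something else is named; a barrier is counted from the minimum at the reactant end of the path. For the electronic bookkeeping, the charges are IAO charges and the bond orders are of Wiberg's kind, in the IAO basis.

The place to stop is the top, where both the departing contact of C4 with N1 and its new contact with C2 are worth reading side by side: 63% into the stretch of the path in which the bonds change, the electronic energy at B3LYP-D3(BJ)/def2-SVP in the gas phase stands at 99.1 kcal/mol above the minimum at the reactant end of the path; C4-C2 is 1.84 Å long (bond order 0.46), N1-C4 is 2.06 Å long (0.37). On the sequence: the blind forecast that N1-C4 would change before C4-C2 along the path holds: along the path C4-C2 lags behind N1-C4. On the number of stages: the forecast that the path would run in two stages does not hold: along the path the bonds change in one stage. On the position of the top: the forecast that the transition state would be late does not hold: judged by how far the bond changes have come, the transition state is central.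

How high is that top as a barrier? The calculation gives a barrier of 99.1 kcal/mol in electronic energy above the minimum at the reactant end of the path at B3LYP-D3(BJ)/def2-SVP in the gas phase. A second functional on the same geometries gives a barrier of 97.1 kcal/mol in electronic energy above the minimum at the reactant end of the path at ωB97M-V/def2-TZVP//B3LYP-D3(BJ)/def2-SVP in the gas phase. On the height: the blind forecast of 65.0 kcal/mol for the barrier in electronic energy above the minimum at the reactant end of the path at B3LYP-D3(BJ)/def2-SVP in the gas phase came out 34.1 kcal/mol too low.

What remains is the far end of the stretch, where you can look at the closed three-membered ring and at the distance that now separates N1 from C4: 100% into the stretch of the path in which the bonds change, the electronic energy at B3LYP-D3(BJ)/def2-SVP in the gas phase stands at 68.5 kcal/mol above the minimum at the reactant end of the path; C4-C2 is 1.47 Å long (bond order 0.94), N1-C4 is 2.27 Å long (0.09).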